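`[CH2:3]=[N+:8]=[N-:1].COC(=O)[CH:7]=[C:5](C)C>>COC(=O)[C@H:7]1[N:1]=[N:8][CH2:3][C:5]1(C)C`

`[CH2:3]=[N+:8]=[N-:1].C[C:5](C)=[CH:7]C=O>>C[C:5]1(C)[CH2:3][N:8]=[N:1][C@@H:7]1C=O`

One class holds both reactions shown: taken from left to right as drawn, either one is a 1,3-dipolar cycloaddition of a diazo compound to an alkene.

In the methoxycarbonyl member and the formyl member alike, the left-hand side holds the same diazo compound, with its carbon C3, its central nitrogen N8 and its terminal nitrogen N1, beside an alkene whose double bond joins C5, which carries two methyl groups, to C7, which carries one hydrogen. On the right-hand side of each reaction stands a single molecule with a five-membered ring, running from C7 through N1, N8, C3 and C5 and back to C7, with a double bond between N1 and N8. Two bonds form: C3-C5 and N1-C7. C3-N8 drops to a single bond, and C5-C7 drops to a single bond. The formal charges drawn on N8 and N1 on the left-hand side are gone on the right-hand side. The one group changed is the group on C7: a methoxycarbonyl group in the methoxycarbonyl member, a formyl group in the formyl member. On both sides of each reaction, that group sits directly on C7, one of the atoms whose bonds change.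

The level B3LYP-D3(BJ)/def2-SVP and the gas phase are common to the four reaction energies; reaction energies are ranked with their signs, the more negative being the lower, and not ranked at 1.0 kcal/mol or less apart; neither kind of energy has structures of its own: structures and harmonic frequencies are those of B3LYP-D3(BJ)/def2-SVP; one definition serves both members: right-hand side less left-hand side, taken between the separate, relaxed molecules of the two sides; the zero-point-corrected energy of a molecule is its electronic energy together with what its harmonic vibrations hold at absolute zero. The methoxycarbonyl member's reaction energy in electronic energy amounts to -26.2 kcal/mol, the formyl member's to -23.5 kcal/mol; the difference comes to 2.7 kcal/mol, and the lower value belongs to the methoxycarbonyl member. The reaction energies in the zero-point-corrected energy are -20.6 kcal/mol (the methoxycarbonyl member) and -18.3 kcal/mol (the formyl member), so that the methoxycarbonyl member lies 2.3 kcal/mol lower. The difference, the formyl member's reaction energy less the methoxycarbonyl member's, is itself a reaction energy: that of a formal exchange, the formyl member's reaction run forwards and the methoxycarbonyl member's run backwards. As the kind of energy changes, the methoxycarbonyl member's reaction energy shifts by +5.6 kcal/mol, the formyl member's by +5.2 kcal/mol: the difference goes from +2.7 kcal/mol to +2.3 kcal/mol, a change of 0.4 kcal/mol. For 132 pairs from 150 reactions of the class, the median sizes are 5.4 kcal/mol for the shift of a reaction energy and 0.2 kcal/mol for the change of a difference; in eight pairs out of ten the change stays at 0.4 kcal/mol or less; a lower member can be named in electronic energy in 92 pairs: in the zero-point-corrected energy the same member is lower in 87, the other in none, and the call is too close in 5; this pair is part of that count. If a further pair from the class is to be judged, take the difference in the zero-point-corrected energy to be its value in electronic energy: within 0.4 kcal/mol of that value eight times out of ten; of the 92 ranked pairs the ranking survives in 87; the 0.2 kcal/mol of a difference compares with 5.4 kcal/mol for a reaction energy on its own: at least double; whether the harmonic treatment is right in itself, these counts do not say. For this pair the rule is off by 0.4 kcal/mol, a miss within the 0.4 kcal/mol that covers eight pairs in ten; and the methoxycarbonyl member keeps the lower reaction energy from electronic energy to the zero-point-corrected energy.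

How often such an estimate holds was counted on some computed cases of the class; for further cases it may hold less often.

The electronic reaction energies are better taken from ωB97M-V/def2-TZVP, which on the same geometries gives -33.2 kcal/mol for the methoxycarbonyl member and -32.0 kcal/mol for the formyl member. With zero-point energy, by the same corrections as above, they become -27.6 kcal/mol for the methoxycarbonyl member and -26.8 kcal/mol for the formyl member, so there the two reaction energies are too close to rank.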